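`O=[C:6]1[CH2:9][C@:3](c2ccccc2)(c2ccc(F)cc2)[O:1]1`

The bonds to undo are C9-C3 and O1-C6, and the bonds to make double are C9-C6 and C3-O1, all in `O=[C:6]1[CH2:9][C@:3](c2ccccc2)(c2ccc(F)cc2)[O:1]1>>O=[C:6]=[CH2:9].Fc1ccc([C:3](c2ccccc2)=[O:1])cc1`.

The step drawn here, read from left to right, is a [2+2] cycloreversion of a beta-lactone to a ketene and a carbonyl compound.

Left side first, for my own reference. The reactant is a single molecule built on a four-membered ring of O1, C6, C9 and C3. C6 is the carbonyl carbon: it is joined to O1 and C9 inside the ring, and it carries an oxygen outside the ring through a double bond. C9 is a methylene carbon with two hydrogens, placed between C6 and C3. C3 has four different partners: O1, C9, a phenyl group and a para-fluorophenyl group, and the drawing gives this centre a defined configuration. O1 is the ring oxygen, with C3 and C6 as its partners.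

Right side: two separate molecules, with the ring atoms split into the pairs C6 with C9 and C3 with O1. Breaking C9-C3 parts the two carbons, and breaking O1-C6 parts the ring oxygen from the carbonyl carbon. In the ketene `[CH2:9]=[C:6]=O`, C9-C6 rises to a double bond, and C6 has a double bond to each of its two neighbours. In the diaryl ketone `[O:1]=[C:3](c1ccccc1)c1ccc(F)cc1`, C3-O1 rises to a double bond, and C3 has three partners, with the stereo mark gone from the drawing. O1 is the ketone oxygen of that product, and the oxygen from outside the ring is the ketene oxygen.

Reaction energies are differences between the separate, relaxed molecules of the two sides; electronic energies in the gas phase are used throughout; one set of geometries, optimised at B3LYP-D3(BJ)/def2-SVP, serves both levels.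

This step's reaction energy is 23.2 kcal/mol at B3LYP-D3(BJ)/def2-SVP and 24.8 kcal/mol at ωB97M-V/def2-TZVP: the reaction energy shifts by +1.6 kcal/mol.

Over 167 counted steps of this class, the shift has a median of +1.3 kcal/mol, eight of ten from 0.0 kcal/mol to +1.8 kcal/mol; this step, one of those counted, lies inside that span.

On a further step of the class, the class's rule gives its reaction energy at ωB97M-V/def2-TZVP as the one at B3LYP-D3(BJ)/def2-SVP plus 1.3 kcal/mol, with a margin of 1.3 kcal/mol (how far the span above reaches from its median); such a margin covers the move from one level to the other and says nothing of the error left at the second.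

Worked on this step, 23.2 kcal/mol plus 1.3 kcal/mol makes 24.5 kcal/mol, where ωB97M-V/def2-TZVP gives 24.8 kcal/mol, a gap of 0.3 kcal/mol, inside the margin.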